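`CC(C)/[CH:5]=[S+:2]/[O-:8].CC/[CH:6]=[CH:1]/C>>CC[C@@H:6]1[C@@H:5](C(C)C)[S:2][O:8][C@H:1]1C`

`CC(C)/[CH:5]=[S+:2]/[O-:8].C/[CH:1]=[CH:6]/OC(F)(F)F>>CC(C)[C@@H:5]1[S:2][O:8][C@H:1](C)[C@H:6]1OC(F)(F)F`

Taken from left to right as drawn, the one reaction is a 1,3-dipolar cycloaddition of a sulfine (a thiocarbonyl oxide) to an alkene and so is the other.

Both the ethyl member and the trifluoromethoxy member have the same sulfine on the left-hand side, `CC(C)/[CH:5]=[S+:2]/[O-:8]`, in which C5 carries an isopropyl group and a double bond to S2, and S2, formally positive, carries O8, formally negative. Its partner in each member is an alkene with a double bond between C6 and C1 and a methyl group on C1. In the ethyl member this alkene is `CC/[CH:6]=[CH:1]/C`; in the trifluoromethoxy member it is `C/[CH:1]=[CH:6]/OC(F)(F)F`. On the right-hand side of each member stands one molecule without formal charges, with a ring of five atoms in the sequence C5, S2, O8, C1, C6: `CC[C@@H:6]1[C@@H:5](C(C)C)[S:2][O:8][C@H:1]1C` for the ethyl member and `CC(C)[C@@H:5]1[S:2][O:8][C@H:1](C)[C@H:6]1OC(F)(F)F` for the trifluoromethoxy member. The right-hand side has two bonds that the left-hand side has not: C5-C6 and O8-C1. C5-S2 drops to a single bond, and C6-C1 drops to a single bond. The one group that is changed stands on C6, an atom whose bonds change: an ethyl group in the ethyl member, and a trifluoromethoxy group, attached through its oxygen, in the trifluoromethoxy member. On the left-hand side C6 is an alkene carbon; on the right-hand side it is a ring carbon bonded to C5 and C1.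

Lower means further towards the negative; at 1.0 kcal/mol or less apart, two reaction energies are too close to call; the structures of reactants and products were optimised once, at B3LYP-D3(BJ)/def2-SVP, and both levels use them; one definition serves both members: right-hand side less left-hand side, taken between the separate, relaxed molecules of the two sides; the four reaction energies are electronic energies, computed for the gas phase.

At B3LYP-D3(BJ)/def2-SVP, -44.0 kcal/mol is computed as the reaction energy of the ethyl member, -47.6 kcal/mol as that of the trifluoromethoxy member; the two differ by 3.6 kcal/mol, with the trifluoromethoxy member the lower.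

At B3LYP-D3(BJ)/def2-TZVP the ethyl member shows a reaction energy of -26.2 kcal/mol, the trifluoromethoxy member one of -28.7 kcal/mol; the difference comes to 2.5 kcal/mol, and the lower value belongs to the trifluoromethoxy member.

The difference, the trifluoromethoxy member's reaction energy less the ethyl member's, is what a formal exchange would cost or give: the trifluoromethoxy member's reaction forwards together with the ethyl member's backwards.

As the level changes, the ethyl member's reaction energy shifts by +17.8 kcal/mol, the trifluoromethoxy member's by +18.9 kcal/mol; with its sign, the difference is -3.6 kcal/mol before and -2.5 kcal/mol after the change, 1.1 kcal/mol apart.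

In this class, where 480 pairs of 376 reactions are counted, a reaction energy shifts by 18.3 kcal/mol in the median, a difference by 0.6 kcal/mol (sizes only); eight in ten differences change by 1.5 kcal/mol at most; a lower member can be named at B3LYP-D3(BJ)/def2-SVP in 374 pairs: at B3LYP-D3(BJ)/def2-TZVP the same member is lower in 329, the other in 2, and the call is too close in 43; that count includes this pair.

If the pair is a new one of this class, take the difference at B3LYP-D3(BJ)/def2-TZVP to be its value at B3LYP-D3(BJ)/def2-SVP: within 1.5 kcal/mol of that value eight times out of ten; in 329 of the 374 ranked pairs the lower member stays the same; one reaction energy alone shifts by 18.3 kcal/mol in the median, at least double the 0.6 kcal/mol of a difference; the accuracy of either level is not what these counts test.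

Held against that rule, this pair's difference changes by 1.1 kcal/mol, within the rule's 1.5 kcal/mol; the trifluoromethoxy member stays the lower member, at B3LYP-D3(BJ)/def2-SVP and at B3LYP-D3(BJ)/def2-TZVP.

How often such an estimate holds was counted on some computed cases of the class; for further cases it may hold less often.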